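Reading the groups off the drawing, `C[N+:6](C)([C:7]1([CH3:9])CCCC1)[O-:8]>>C1CC[C:7](=[CH2:9])C1.C[N:6](C)[OH:8]`, N6 carries two methyl groups, the oxygen O8 and the ring carbon C7. As drawn, from left to right, this step is a Cope elimination. N6 bears the formal positive charge and O8 the formal negative one. C7 is a member of a five-membered carbon ring, and beyond N6 it holds two ring methylene groups and the methyl carbon C9. C9 carries three hydrogens, of which H9 is the one that moves. The right side holds two neutral molecules. One is methylenecyclopentane, with C9 as its methylene end on C7. The other is dimethylhydroxylamine, with the former H9 on O8 and N6 bonded to O8 and two methyl groups. H9 passes from C9 to O8: H9-C9 breaks and H9-O8 forms. C7-N6 breaks, and that cut separates the carbon skeleton from the nitrogen fragment. C9-C7 rises to a double bond. The geometries are those optimised in the gas phase, and a solvent model enters by single-point energies on them; the zero of every barrier is the reactant at its lowest located minimum; the barriers told here are electronic energies, all at B3LYP-D3(BJ)/def2-SVP. This step has a barrier of 26.1 kcal/mol in a conductor-like polarizable continuum model of acetonitrile and one of 24.7 kcal/mol in the SMD (solvation model based on density) continuum model of acetonitrile: the change of model shifts the barrier by -1.4 kcal/mol. With 64 steps of this class counted, the barrier shifts by a median of -1.2 kcal/mol, in eight of ten steps by -1.6 kcal/mol to -0.8 kcal/mol; this step, itself counted, lies within that span. Where a further step of this class comes in, the class's rule gives that step's barrier in the SMD model of acetonitrile as the one in the conductor-like model of acetonitrile less 1.2 kcal/mol; the margin that goes with the estimate is 0.4 kcal/mol (so far does the span reach from its median); no error of a continuum model is in that margin, only the spread of the shift. This step's barrier by the rule is 26.1 kcal/mol less 1.2 kcal/mol, which is 24.9 kcal/mol; computed in the SMD model of acetonitrile, the barrier is 24.7 kcal/mol; the two lie 0.2 kcal/mol apart, inside the margin; without the 1.2 kcal/mol of the rule the gap is 1.4 kcal/mol. On the same geometries the more reliable ωB97M-V/def2-TZVP puts this step's gas-phase barrier 9.4 kcal/mol higher than B3LYP-D3(BJ)/def2-SVP does.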